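`N#CC[C@H:4]1[CH:8]=[N:3][CH2:6]1`

Take the bonds that have to be made and broken, C4-C6, C4-C8, N3-C6 and C8-N3, and read them off the step as drawn: `N#CC[C@H:4]1[CH:8]=[N:3][CH2:6]1>>N#CC/[CH:4]=[CH:8]/[N:3]=[CH2:6]`. As drawn, from left to right, this step is a four-electron ring opening of a 1-azetine.

What is the reactant? The molecule `N#CC[C@H:4]1[CH:8]=[N:3][CH2:6]1` holds a four-membered ring of three carbons and one nitrogen. Which atoms make up that ring? Start at C4, which is joined to C8 and to C6. C8 is joined to N3 by a double bond, N3 is joined to C6 by a single bond, and C6 is joined back to C4.

What sits on these atoms? C4 bears one hydrogen and a cyanomethyl group, that is, a methylene carbon carrying the cyano group. It is also a stereocentre, drawn with a defined configuration. C8 bears one hydrogen, C6 bears two hydrogens, and N3 bears neither hydrogen nor substituent. You will find no formal charge on either side of the arrow.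

Now, which bond breaks? C4-C6 breaks, and with it the ring is lost. Does a bond form between atoms that were apart? No: the other three changes all lie on bonds that are already there. C4-C8, drawn single, rises to a double bond. N3-C6, drawn single, rises to a double bond. C8-N3 drops to a single bond. And the cyanomethyl group? None of its bonds stands among the changes.

What do you have on the right of the arrow? The product `[CH2:6]=[N:3]/[CH:8]=[CH:4]/CC#N` is an open chain. New in it are a C4-C8 double bond, drawn trans, with the cyanomethyl group on C4 and N3 on C8, and an N3-C6 double bond that makes C6 a methylene end.

Counted from the reactant at its lowest located minimum; in this class one molecule passes through the saddle point; all at B3LYP-D3(BJ)/def2-SVP in the gas phase, the geometries and harmonic frequencies too. The energy that vibrations keep at absolute zero, the zero-point energy, differs between starting point and saddle point: that difference is added. 33.3 kcal/mol in electronic energy, 31.4 kcal/mol with zero-point energy: a correction of -1.9 kcal/mol. 329 reactions of the class are counted: their median correction is -1.8 kcal/mol, and four of five run from -2.1 kcal/mol to -1.5 kcal/mol. What to try on a further reaction of the class: take off 1.8 kcal/mol, allow a margin of 0.3 kcal/mol; at least four cases in five stayed inside that. Here: 33.3 kcal/mol less 1.8 kcal/mol leaves 31.5 kcal/mol, against 31.4 kcal/mol computed: 0.1 kcal/mol apart, inside the margin.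

How often such an estimate holds was counted on some computed cases of the class; for further cases it may hold less often.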